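Which bonds have to be made and broken, named by atom label, in `Clc1co[c:4]([N:6]=[N+:9]=[N-:3])[n:1]1>>Clc1co[c:4]2[n:6][n:9][n:3][n:1]12`?

The step drawn here, read from left to right, is an azide-tetrazole ring closure.

How many bonds are new? One: N1-N3 forms, and it joins the ring nitrogen N1 to the terminal nitrogen N3 of the azide group. No bond in the drawing breaks outright.

Which bonds change their order? C4-N1 drops to a single bond. C4-N6 rises to a double bond. N6-N9 drops to a single bond. N9-N3 stands as a double bond in both drawings.

What is the reactant? The molecule `[N-:3]=[N+:9]=[N:6][c:4]1[n:1]c(Cl)co1` is an oxazole, a five-membered ring of one oxygen, the nitrogen N1 and three carbons, C4 among them. C4 stands between the ring oxygen and N1.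

What sits at the reacting atoms? C4 carries the azide chain, attached through N6, with N9 in the middle and N3 at the end. The chain bears formal charges, plus on N9 and minus on N3. N1 has two ring neighbours, C4 and the carbon that carries the chlorine. The remaining ring carbon, with its one hydrogen, lies between that carbon and the oxygen.

What is new in the product? The molecule `Clc1co[c:4]2[n:6][n:9][n:3][n:1]12` has a second five-membered ring, made of C4, N6, N9, N3 and N1 and fused to the oxazole ring along C4-N1. N1 now bears three ring bonds, and the drawing has no formal charges.

The geometries come from B3LYP-D3(BJ)/def2-SVP; the barriers, electronic energies in the gas phase, count from the reactant at its lowest located minimum. This step's barrier is 32.4 kcal/mol at B3LYP/def2-SVP and 31.7 kcal/mol at B3LYP-D3(BJ)/def2-SVP: it moves by -0.7 kcal/mol. For that change the class's median is -0.6 kcal/mol over 355 steps computed alike; eight of ten lie between -1.0 kcal/mol and -0.5 kcal/mol; this step lies inside that span. A next step of this class computed alike: its barrier at B3LYP/def2-SVP plus the class's median, give or take 0.4 kcal/mol, is what to expect at B3LYP-D3(BJ)/def2-SVP: it held in eight of ten or more of these steps. On this step itself 32.4 kcal/mol with the median added gives 31.8 kcal/mol, 0.1 kcal/mol from the 31.7 kcal/mol at B3LYP-D3(BJ)/def2-SVP: within that allowance.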